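Notes on this pair: `CC(C)C/[CH:6]=[CH:5]/[CH2:8][SiH:4](C)C>>CC(C)C[C@H:6]([CH:5]=[CH2:8])[SiH:4](C)C` and `C[SiH:4](C)[CH2:8]/[CH:5]=[CH:6]/[N+](=O)[O-]>>C[SiH:4](C)[C@H:6]([N+](=O)[O-])[CH:5]=[CH2:8]`.

Each of the two reactions drawn here, read from left to right, is a 1,3-silyl shift of an allylsilane.

In the isobutyl member and the nitro member alike, the reacting core is an allyl chain of three carbons, C8, C5 and C6, with a double bond drawn between C5 and C6. C8 is a methylene carbon and carries silicon, Si4, which also holds one hydrogen and two methyl groups; these three stay on silicon throughout. Si4-C6 forms and Si4-C8 breaks, so silicon ends up at the other end of the chain. In the same step C8-C5 rises to a double bond and C5-C6 drops to a single bond. The one change between the members is the group on C6, the atom that takes up the new bond to silicon, which puts that group directly on a reacting atom. In the isobutyl member it is a methylene joined to a carbon with two methyl groups on it. In the nitro member it is a nitrogen with a formal positive charge, bonded to two oxygens, one of them with a formal negative charge. Each product has a terminal alkene, C5 double-bonded to C8, and C6 now holds hydrogen, silicon, the varied group and C5.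

Both members' barriers are counted from the reactant at its lowest located minimum; all barriers here are electronic energies from one level, B3LYP-D3(BJ)/def2-SVP; no lower barrier is named where the two lie within 1.0 kcal/mol; one set of geometries, from the gas phase, serves both media.

In the gas phase one finds a barrier of 51.3 kcal/mol for the isobutyl member and of 42.8 kcal/mol for the nitro member; the nitro member's is the lower by 8.5 kcal/mol.

In a conductor-like polarizable continuum model of acetonitrile, the isobutyl member has a barrier of 50.7 kcal/mol and the nitro member one of 39.9 kcal/mol, a gap of 10.8 kcal/mol with the nitro member as the lower.

Set against the gas phase, the conductor-like model of acetonitrile moves the isobutyl member's barrier by -0.6 kcal/mol and the nitro member's by -2.9 kcal/mol; with its sign, as the nitro member's barrier less the isobutyl member's, the gap reads -8.5 kcal/mol and then -10.8 kcal/mol: a move of 2.3 kcal/mol.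

Taking the counted pairs of the class together, 245 pairs of 186 reactions, the median size of a barrier's move is 1.1 kcal/mol, that of a gap's move 0.3 kcal/mol; 0.9 kcal/mol or less holds for eight of ten gaps; 158 of the pairs have a gap that is called in the gas phase: in the conductor-like model of acetonitrile the order is kept in 152 of these, turned round in none and too close to call in 6; this pair is one of those counted.

Where a further pair of the class comes in, the gap in the gas phase carries over to the conductor-like model of acetonitrile as it is, within 0.9 kcal/mol in eight cases of ten; against a gap's 0.3 kcal/mol, a barrier's own median move is 1.1 kcal/mol: twice as much or more; these numbers are on the change of medium alone, not on how true the continuum model is.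

This pair's gap moves by 2.3 kcal/mol, beyond the 0.9 kcal/mol that eight of ten keep; the order of the two holds, with the nitro member the lower in the gas phase as in the conductor-like model of acetonitrile.

How often such an estimate holds was counted on some computed cases of the class; for further cases it may hold less often.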